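The reactant end of the path holds two molecules, the azide `[N-]=[N+]=Nc1ccc(Cl)cc1` and the alkene `C=C`, and the step as drawn, with its reacting atoms labelled, is `Clc1ccc([N:8]=[N+:4]=[N-:9])cc1.[CH2:5]=[CH2:3]>>Clc1ccc([N:8]2[N:4]=[N:9][CH2:3][CH2:5]2)cc1`. The step drawn here, read from left to right, is a 1,3-dipolar cycloaddition of an azide to an alkene. In the azide a chain of three nitrogen atoms hangs from a benzene ring through N8, and the chlorine atom stands para to that nitrogen on the ring. N4, in the middle of the chain, carries a formal positive charge, and N9, at its free end, carries a formal negative charge. In the alkene, C5 and C3 are joined by a double bond, and each carries two hydrogen atoms. The drawn product `Clc1ccc([N:8]2[CH2:5][CH2:3][N:9]=[N:4]2)cc1` holds a ring of five atoms, running N8, N4, N9, C3, C5 and back to N8. Two bonds form: N8-C5 and N9-C3. Each end of the nitrogen chain thus gains one carbon atom, and the two carbon atoms of the alkene stay bonded to each other, so a ring closes. Throughout, by bond order is meant the Wiberg bond order in the IAO basis. N8-N4 drops to a single bond, and C5-C3 drops to a single bond. The formal charges on N4 and N9 are gone in the drawn product, and N4 binds neither carbon atom. The benzene ring and its chlorine atom stay as they are drawn, with N8 still on the ring.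

For every energy below, unless something else is named, barriers are counted from the complex of the two partners and given in electronic energy, in the gas phase, at B3LYP-D3(BJ)/def2-SVP. The atoms to watch are N8 with C5 and N9 with C3, the pairs that the drawn product joins. 2% into the stretch of the path in which the bonds change, the electronic energy at B3LYP-D3(BJ)/def2-SVP in the gas phase stands at 7.8 kcal/mol above the complex of the two partners; N8-C5 is 2.55 Å long (bond order 0.06), N9-C3 is 2.67 Å long (0.05).

Where does the transition state lie? The transition state lies at 46% of the stretch of the path in which the bonds change. How high does it stand? The calculation gives a 16.8 kcal/mol barrier at B3LYP-D3(BJ)/def2-SVP in the gas phase, in electronic energy, above the complex of the two partners, and beside it stands a 22.0 kcal/mol barrier at ωB97M-V/def2-TZVP//B3LYP-D3(BJ)/def2-SVP in the gas phase, in electronic energy, above the complex of the two partners. How far have the forming bonds changed there? At the transition state the two forming bonds stand, on average, at 35% of their change in bond order; under 40% counts as early and over 60% as late, so it is early; the per cent of the stretch measures something else, the place on the way. The path runs in one stage.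

Beyond the transition state, the pairs N8 with C5 and N9 with C3 stay the ones to look at. 99% into the stretch of the path in which the bonds change, the electronic energy at B3LYP-D3(BJ)/def2-SVP in the gas phase stands at 16.2 kcal/mol below the complex of the two partners; N8-C5 is 1.60 Å long (bond order 0.90), N9-C3 is 1.53 Å long (0.96). At 99% of that stretch the path is not yet at its end: the energy there lies 9.3 kcal/mol above the minimum at the product end of the path. The computed step has a -25.5 kcal/mol reaction energy at B3LYP-D3(BJ)/def2-SVP in the gas phase, in electronic energy, between the minima at the two ends of the path.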